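We begin with what the forecaster could see: the structures, the bonds that change, the level and the medium, and no number of the calculation. On the board stands `Clc1ccc(S[C:8]([O:3][CH2:5][CH:2]=[CH2:7])=[S:9])cc1>>Clc1ccc(S[C:8](=[O:3])[S:9][CH2:7][CH:2]=[CH2:5])cc1`. As drawn, from left to right, this step is a concerted [3,3] rearrangement of an O-allylic thiono compound to the S-allylic thiolo compound.

Let us read the drawing together. C8 carries O3, S9 and a sulfur that bears the chlorinated benzene ring. O3 holds the allyl chain C5, C2, C7, with the double bond between C2 and C7. In the product S9 holds that chain through C7, and the double bond lies between C5 and C2. So S9-C7 forms and O3-C5 breaks, while C8-O3 rises to a double bond and S9-C8 drops to a single bond. Along the chain, C5-C2 rises to a double bond and C2-C7 drops to a single bond. At the transition state the reacting atoms form a ring of six atoms, and the path we follow has it as a boat.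

What would somebody reason from this alone? The forecaster reasoned that a boat should pay for eclipsing between C8 and C2. It expected the barrier to sit above that of a chair on this account. It judged that the breaking carbon-oxygen bond should be stretched well beyond a normal single bond. The forming S9-C7 bond should stay long because of the large sulfur atom and the long bond in the product. It thought the boat would lengthen both partial bonds. The forecaster concluded that both bonds would stand about midway and that the transition state would be central.

Let us take the breaking bond. The optimised structures give an O3-C5 distance of 1.45 Å at the reactant end of the path and an O3-C5 distance of 1.90 Å at the transition state. The forecast of 2.05 Å for O3-C5 is 0.15 Å longer than the calculated value and counts as a hit.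

Now the bond to sulfur. Here the calculation has an S9-C7 distance of 1.85 Å at the product end of the path and an S9-C7 distance of 2.59 Å at the transition state. The forecast of 2.50 Å for S9-C7 is 0.09 Å shorter than the calculated value and counts as a hit.

We turn from lengths to bonding. Bond orders are Wiberg bond orders in the IAO basis and charges are IAO charges, at B3LYP-D3(BJ)/def2-SVP. Around the carbon of the former thiono group, the saddle point carries a bond order of 1.45 for C8-O3 at the transition state and a bond order of 1.40 for S9-C8. The allyl chain carries a bond order of 1.35 for C5-C2 and a bond order of 1.56 for C2-C7. The two bonds that the drawing makes and breaks come to a bond order of 0.30 for S9-C7 and a bond order of 0.42 for O3-C5.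

How far along is each of these two? S9-C7 stands at 31% of its change in bond order, and O3-C5 stands at 52% of its change in bond order. The two forming and breaking bonds have made 41% of their change in bond order on average. At the transition state, S9-C7 is less advanced than O3-C5, and the path has a single stage. The blind forecast that the transition state would be central holds: the transition state is central.

Now the energies. Barriers are counted from the reactant at its lowest located minimum; unless something else is named they are given in electronic energy with zero-point energy, in the gas phase, at ωB97M-V/def2-TZVP//B3LYP-D3(BJ)/def2-SVP. Across the step as a whole, the calculation has a reaction energy in electronic energy with zero-point energy between the separate, relaxed molecules of the two sides at ωB97M-V/def2-TZVP//B3LYP-D3(BJ)/def2-SVP in the gas phase that comes to -14.3 kcal/mol.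

Continuum media come next. Going from the gas phase to the SMD (solvation model based on density) continuum model of toluene at B3LYP-D3(BJ)/def2-SVP, in electronic energy, lowers the barrier, counted from the reactant at its lowest located minimum, by 1.1 kcal/mol, and going from the gas phase to the SMD (solvation model based on density) continuum model of acetonitrile at B3LYP-D3(BJ)/def2-SVP, in electronic energy, lowers the barrier, counted from the reactant at its lowest located minimum, by 1.7 kcal/mol.

Now the climb itself. Keeping the structures of the saddle point and of the minima on both sides as B3LYP-D3(BJ)/def2-SVP gave them, the barrier in electronic energy with zero-point energy above the reactant at its lowest located minimum in the gas phase is 24.9 kcal/mol at B3LYP-D3(BJ)/def2-SVP, 23.1 kcal/mol at B3LYP-D3(BJ)/def2-TZVP, 31.5 kcal/mol at M06-2X/6-31G(d), 26.6 kcal/mol at PBE0-D3(BJ)/def2-TZVP and 30.2 kcal/mol at ωB97M-V/def2-TZVP. The blind forecast of 31.0 kcal/mol for the barrier in electronic energy with zero-point energy above the reactant at its lowest located minimum at ωB97M-V/def2-TZVP//B3LYP-D3(BJ)/def2-SVP in the gas phase lies 0.8 kcal/mol over the calculated value and counts as a hit.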